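The diene `[CH2:2]=[CH:3]/[CH:8]=[CH:9]/F` carries a fluorine on C9, one end of its four-carbon chain; the other end, C2, is a plain methylene. The dienophile `[CH2:4]=[CH:6]C=O` carries an aldehyde group on C6, and C4 is its methylene end. In the product `O=C[C@@H]1CCC=C[C@@H]1F` the fluorine and the aldehyde group sit on neighbouring ring carbons.

Which bonds change? C2-C4 forms and C9-C6 forms. C3-C8 rises to a double bond, while C2-C3 drops to a single bond, C8-C9 drops to a single bond and C4-C6 drops to a single bond. The reacting atoms form a ring of six at the transition state, which is endo with the diene s-cis.

How high would one put the climb from the structures alone? The forecaster reasoned that the aldehyde group should speed the reaction up against a bare alkene. It thought that the fluorine would neither help nor hurt the diene strongly. The fluorine was expected to add some cost at C9, and the endo shape was expected to give part of it back. For the reaction energy the forecaster argued that turning two pi bonds into two sigma bonds should release a great deal of energy.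

An energy needs its convention: the level is ωB97M-V/def2-TZVP//B3LYP-D3(BJ)/def2-SVP in the gas phase and the energies are given in electronic energy, unless something else is named; a barrier is counted from the separated molecules. For this saddle point the calculation gives a barrier of 16.4 kcal/mol in electronic energy above the separated molecules at ωB97M-V/def2-TZVP//B3LYP-D3(BJ)/def2-SVP in the gas phase. The blind forecast of 19.0 kcal/mol for the barrier in electronic energy above the separated molecules at ωB97M-V/def2-TZVP//B3LYP-D3(BJ)/def2-SVP in the gas phase was 2.6 kcal/mol too high. The two sides are linked by a reaction energy in electronic energy between the separate, relaxed molecules of the two sides at ωB97M-V/def2-TZVP//B3LYP-D3(BJ)/def2-SVP in the gas phase that comes to -45.9 kcal/mol. On that quantity, the blind forecast of -38.0 kcal/mol for the reaction energy in electronic energy between the separate, relaxed molecules of the two sides at ωB97M-V/def2-TZVP//B3LYP-D3(BJ)/def2-SVP in the gas phase was 7.9 kcal/mol too high.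

What does the kind of energy do to the barrier? Zero-point energy is the vibrational energy that a molecule keeps even in its lowest state. With it included one finds a barrier of 18.7 kcal/mol in electronic energy with zero-point energy above the separated molecules at ωB97M-V/def2-TZVP//B3LYP-D3(BJ)/def2-SVP in the gas phase. The next kind is a barrier of 17.6 kcal/mol in enthalpy above the separated molecules at ωB97M-V/def2-TZVP//B3LYP-D3(BJ)/def2-SVP in the gas phase. Then comes a barrier of 31.5 kcal/mol in free energy (harmonic, 1 atm) above the separated molecules at ωB97M-V/def2-TZVP//B3LYP-D3(BJ)/def2-SVP in the gas phase. Treating the low modes differently leads to a barrier of 31.9 kcal/mol in free energy (low modes after Grimme, 1 atm) above the separated molecules at ωB97M-V/def2-TZVP//B3LYP-D3(BJ)/def2-SVP in the gas phase. Changing the standard state as well leaves a barrier of 30.0 kcal/mol in free energy (low modes after Grimme, 1 M) above the separated molecules at ωB97M-V/def2-TZVP//B3LYP-D3(BJ)/def2-SVP in the gas phase.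

What do other levels make of the same geometries? Keeping the structures of the saddle point and of the minima on both sides as B3LYP-D3(BJ)/def2-SVP gave them, the barrier in electronic energy above the separated molecules in the gas phase is 9.1 kcal/mol at B3LYP-D3(BJ)/def2-SVP, 9.0 kcal/mol at B3LYP-D3(BJ)/6-31G(d), 7.2 kcal/mol at PBE0-D3(BJ)/def2-SVP, 12.9 kcal/mol at ωB97X-D/def2-SVP and 16.4 kcal/mol at ωB97M-V/def2-TZVP.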